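Notes to self on one step, to reread later. At the reactant end of the path the partners are `CC(C)c1cccc[n:9]1` and `N#C[CH2:1][Br:2]`, with the labels marking the atoms that matter. The whole step as drawn is `CC(C)c1cccc[n:9]1.N#C[CH2:1][Br:2]>>CC(C)c1cccc[n+:9]1[CH2:1]C#N.[Br-:2]`.

As drawn, from left to right, this step is a Menshutkin-type alkylation of an azine at nitrogen by an alkyl halide.

Reading the left side: the first partner is a six-membered ring of five carbons and one nitrogen. That nitrogen is N9, and an isopropyl group stands on the ring carbon next to it. In the other partner, C1 is a methylene carbon carrying Br2 and a cyano group. On the right side, N9 is bonded to C1 and carries a formal positive charge, and Br2 stands alone as bromide with a formal negative charge. The left side is two neutral molecules; the right side is a cation and an anion. The ring, the isopropyl group and the cyano group are drawn the same on both sides. Two bonds change: N9-C1 forms and C1-Br2 breaks. The whole story runs through three atoms: N9, C1 and Br2.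

Ground rules for every number below. Barriers are counted from the complex of the two partners; unless something else is named they are given in electronic energy, in a conductor-like polarizable continuum model of acetonitrile, at B3LYP-D3(BJ)/ma-def2-SVP (with p functions on hydrogen); the geometries were optimised in that medium too. The bond orders are of Wiberg's kind, in the IAO basis.

How long are N9-C1 and C1-Br2 at a point partway up to the saddle? 23% into the stretch of the path in which the bonds change, the electronic energy at B3LYP-D3(BJ)/ma-def2-SVP (with p functions on hydrogen) in a conductor-like polarizable continuum model of acetonitrile stands at 9.5 kcal/mol above the complex of the two partners; N9-C1 is 2.35 Å long (bond order 0.15), C1-Br2 is 2.24 Å long (0.73).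

Where does the transition state lie? The transition state comes at 44% of the stretch of the path in which the bonds change. And how does it rate by bond orders? The two forming and breaking bonds have made 41% of their change in bond order at the transition state, on average: by that measure (under 40% early, over 60% late) it is central; where it lies on the way, in per cent of the stretch, is another measure.

Now the height. Two energy numbers go into these notes for the one saddle point. How high is it? The computed climb comes out as a 12.7 kcal/mol barrier in electronic energy above the complex of the two partners at B3LYP-D3(BJ)/ma-def2-SVP (with p functions on hydrogen) in a conductor-like polarizable continuum model of acetonitrile. Beside it stands a 20.2 kcal/mol barrier in electronic energy above the complex of the two partners at ωB97M-V/def2-TZVP//B3LYP-D3(BJ)/ma-def2-SVP (with p functions on hydrogen) in a conductor-like polarizable continuum model of acetonitrile. Along the path the bonds change in one stage.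

What do N9-C1 and C1-Br2 look like near the close of the stretch? 95% into the stretch of the path in which the bonds change, the electronic energy at B3LYP-D3(BJ)/ma-def2-SVP (with p functions on hydrogen) in a conductor-like polarizable continuum model of acetonitrile stands at 8.8 kcal/mol below the complex of the two partners; N9-C1 is 1.64 Å long (bond order 0.84), C1-Br2 is 2.89 Å long (0.06). The point at 95% of that stretch is not the path's end: its energy stands 11.9 kcal/mol above the minimum at the product end of the path. The calculation gives a -20.7 kcal/mol reaction energy in electronic energy between the minima at the two ends of the path at B3LYP-D3(BJ)/ma-def2-SVP (with p functions on hydrogen) in a conductor-like polarizable continuum model of acetonitrile.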